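`COC(=O)[C:4](C)=[N+:7]=[N-:1].FC(F)(F)[C:8]#[CH:5]>>COC(=O)[C@:4]1(C)[N:7]=[N:1][C:8](C(F)(F)F)=[CH:5]1`

`CC[C:4](C)=[N+:7]=[N-:1].FC(F)(F)[C:8]#[CH:5]>>CC[C@:4]1(C)[N:7]=[N:1][C:8](C(F)(F)F)=[CH:5]1`

The pair shown is made of two reactions of a single class: each time, from left to right as drawn, a 1,3-dipolar cycloaddition of a diazo compound to an alkyne.

One group separates the two reactions: on C4 the methoxycarbonyl member bears a methoxycarbonyl group and the ethyl member an ethyl group. On the left-hand side of each stand two molecules, a diazo compound and an alkyne. In the diazo compound, C4 also carries a methyl group and is doubly bonded to N7, which is doubly bonded to the terminal N1; N7 bears a positive and N1 a negative formal charge. The alkyne is the same in both members: C8 carries a trifluoromethyl group and is triply bonded to C5, which bears a hydrogen. On the right-hand side of each stands one neutral molecule, a five-membered ring of C4, N7, N1, C8 and C5. The right-hand side has two new bonds, C4-C5 and N1-C8. C4-N7 drops to a single bond. C5-C8 drops to a double bond. No pair of atoms bonded on the left-hand side is parted on the right-hand side. The changed group sits directly on C4, an atom whose bonds change: on the left-hand side on the diazo carbon, on the right-hand side on the ring atom bonded to N7 and C5.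

What is compared throughout is the electronic reaction energy in the gas phase; at neither level is a structure relaxed again: reactants and products stand as optimised at B3LYP-D3(BJ)/def2-SVP; a reaction energy is, for both members, the difference between the separate, relaxed molecules of the two sides, left-hand side subtracted from right-hand side; which member has the lower, that is the more negative, reaction energy is said only for differences above 1.0 kcal/mol.

The methoxycarbonyl member has a reaction energy of -49.9 kcal/mol at B3LYP-D3(BJ)/def2-SVP, the ethyl member one of -61.5 kcal/mol; the two differ by 11.6 kcal/mol, with the ethyl member the lower.

For the reaction energy at ωB97M-V/def2-TZVP the calculation returns -53.1 kcal/mol for the methoxycarbonyl member and -65.2 kcal/mol for the ethyl member: the ethyl member is lower in reaction energy by 12.1 kcal/mol.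

On paper, the ethyl member's reaction forwards and the methoxycarbonyl member's backwards add up to an exchange, whose energy is the ethyl member's reaction energy less the methoxycarbonyl member's.

Between B3LYP-D3(BJ)/def2-SVP and ωB97M-V/def2-TZVP the shifts in reaction energy are -3.2 kcal/mol for the methoxycarbonyl member, -3.7 kcal/mol for the ethyl member: the difference goes from -11.6 kcal/mol to -12.1 kcal/mol, a change of 0.5 kcal/mol.

The count for this class covers 566 pairs built from 491 reactions: the median sizes are 2.5 kcal/mol for the shift of a reaction energy and 0.5 kcal/mol for the change of a difference; in eight pairs out of ten the change stays at 1.4 kcal/mol or less; a lower member is named at B3LYP-D3(BJ)/def2-SVP in 448 pairs; at ωB97M-V/def2-TZVP that member stays lower in 405, gives way in 11, and the call is too close in 32; this pair is one of the pairs counted for the class.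

Given a further pair from this class, carry the difference at B3LYP-D3(BJ)/def2-SVP over unchanged; eight times out of ten the difference at ωB97M-V/def2-TZVP lies within 1.4 kcal/mol of that; in 405 of the 448 ranked pairs the lower member stays the same; single reaction energies are shifted at least twice as much, 2.5 kcal/mol against 0.5 kcal/mol in the median; agreement between the two settings is counted; the accuracy of either level is a separate matter.

This pair: a change of 0.5 kcal/mol in the difference, within the 1.4 kcal/mol that covers eight pairs in ten; the ethyl member stays the lower member, at B3LYP-D3(BJ)/def2-SVP and at ωB97M-V/def2-TZVP.

How often such an estimate holds was counted on some computed cases of the class; for further cases it may hold less often.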